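As drawn, the two ends of the diene `[CH2:9]=[CH:4]/[CH:2]=[CH:8]/C(F)(F)F` carry different groups. C8 bears a trifluoromethyl group and one hydrogen, whereas C9 is a methylene end with two hydrogens and no substituent. The inner carbons, C2 and C4, each bear one hydrogen. The trifluoromethyl group therefore stands on a reacting atom and next to C2, and its three fluorine atoms are attached to a carbon that lies outside the reacting atoms. The partner, `[O:6]=[CH:1]C1CC1`, is an aldehyde. Its carbonyl carbon C1 bears one hydrogen and a cyclopropyl group, a saturated three-membered carbon ring joined to C1 through one ring carbon. The carbonyl oxygen O6 is bonded to C1 alone.

Two bonds form in this reaction: C9-C1 joins the methylene end of the diene to the carbonyl carbon, and C8-O6 joins the carbonyl oxygen to the carbon that bears the trifluoromethyl group. C1-O6 drops to a single bond, as do C2-C8 and C9-C4, while C4-C2 rises to a double bond. Both molecules keep all their atoms.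

The product, `FC(F)(F)[C@H:8]1[CH:2]=[CH:4][CH2:9][C@@H:1](C2CC2)[O:6]1`, is a six-membered ring of five carbons and one oxygen, and the ring atoms run in the order O6, C8, C2, C4, C9, C1. The ring holds one carbon-carbon double bond, and C9 is now a ring methylene group. The trifluoromethyl group stays on C8 and the intact cyclopropyl group stays on C1, so the two substituents stand on the two ring carbons flanking O6. C8 and C1 each keep one hydrogen and are stereocentres in the product, drawn with a defined configuration.

As drawn, this reaction is a hetero-Diels-Alder reaction of a diene with a heterodienophile; a card of that class is counted over 33 such reactions that we have computed ourselves, each with a path that joins its two ends; all of them are computed here along the path that takes the endo approach, and pair butadiene or a 1-substituted open-chain diene with an aliphatic aldehyde. Energies are electronic energies at ωB97M-V/def2-TZVP//B3LYP-D3(BJ)/def2-SVP in the gas phase; a barrier counts from the separated molecules. On the card the middle eight tenths of the barriers run from 22.6 kcal/mol to 29.4 kcal/mol, around a median of 26.2 kcal/mol. As an estimate for a member left out, the median of the others has a mean absolute error of 2.4 kcal/mol; for 55% of the members it lies within two kcal/mol. Made without this reaction, the estimate is 26.1 kcal/mol. The calculation gives a barrier of 30.1 kcal/mol. This barrier lies over the upper end of the span in which eight of ten of the card's barriers lie. The estimate is 4.0 kcal/mol too low; this miss is larger than the card's mean error, 2.4 kcal/mol. At the saddle point, C9-C1: between 1.99 Å and 2.15 Å in eight of ten of the card's reactions, 2.06 Å by the card's estimate, 2.04 Å in the calculation; C8-O6: between 1.87 Å and 2.05 Å in eight of ten of the card's reactions, 1.98 Å by the card's estimate, 1.98 Å in the calculation. Judged by how far the bond changes have come, the transition state is central.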